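Start with the two molecules as drawn, since everything on this bench comes down to which end meets which. The diene `C[Si](C)(C)[C:8]([CH:5]=[CH2:7])=[CH2:6]` has a trimethylsilyl group on C8, one of its two inner carbons. Right next to that carbon stands the methylene end C6. The other methylene end, C7, sits on C5, and C5 carries a hydrogen. The alkyne `N#C[C:9]#[CH:1]` has a cyano group on C9, and its other alkyne carbon, C1, carries a hydrogen. Neither group stands on a diene end, but each end of the diene has a different neighbour, and the two alkyne carbons differ as well.

That gives a fork, with two ways to line the molecules up. On the meta path, `C[Si](C)(C)[C:8]([CH:5]=[CH2:7])=[CH2:6].N#C[C:9]#[CH:1]>>C[Si](C)(C)[C:8]1=[CH:5][CH2:7][CH:1]=[C:9](C#N)[CH2:6]1`, C7-C1 and C6-C9 form. On the para path, `C[Si](C)(C)[C:8]([CH:5]=[CH2:7])=[CH2:6].N#C[C:9]#[CH:1]>>C[Si](C)(C)[C:8]1=[CH:5][CH2:7][C:9](C#N)=[CH:1][CH2:6]1`, C7-C9 and C6-C1 form. The products are `C[Si](C)(C)[C:8]1=[CH:5][CH2:7][CH:1]=[C:9](C#N)[CH2:6]1` and `C[Si](C)(C)[C:8]1=[CH:5][CH2:7][C:9](C#N)=[CH:1][CH2:6]1`, each with a ring of six carbons. In the meta product, one ring carbon, C6, stands between the carbons bearing the two groups on the short way round. In the para product, two ring carbons stand between them on either way round. On both paths, C5-C8 rises to a double bond, C1-C9 drops from a triple to a double bond, C7-C5 drops to a single bond, and so does C8-C6.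

Three questions are open. How far has each new bond come at its transition state? How high is each barrier? What, if anything, tells the two transition states apart?

On each path, the reacting atoms form a ring of six atoms at the transition state. For the bonds, charges are IAO charges and bond orders are Wiberg bond orders in the IAO basis, at B3LYP-D3(BJ)/def2-SVP. Take the meta path: C7-C1 has covered 33% of the way to its product bond order at the meta transition state, and C6-C9 has covered 20% of the way to its product bond order. Turning to the para path, C7-C9 has covered 18% of the way to its product bond order at the para transition state, and C6-C1 has covered 36% of the way to its product bond order. As for the place of the saddle point on each route, the transition state is early in both paths.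

Both routes begin from the same pair of molecules. For the energies, the level is ωB97M-V/def2-TZVP//B3LYP-D3(BJ)/def2-SVP in the gas phase, the energies are given in electronic energy and a barrier is counted from the separated molecules, unless something else is named. Reading the two barriers side by side, the barrier in electronic energy above the separated molecules at ωB97M-V/def2-TZVP//B3LYP-D3(BJ)/def2-SVP in the gas phase on the meta path, 17.7 kcal/mol, and that on the para path, 18.0 kcal/mol, are about the same. On the gap, the barrier in electronic energy above the separated molecules at ωB97M-V/def2-TZVP//B3LYP-D3(BJ)/def2-SVP in the gas phase of the para path and that of the meta path lie 0.3 kcal/mol apart, which counts as about the same, and the meta path and the para path lie too close to name a winner.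

What about the transition states themselves? At the diene ends, the two paths are about the same in the charge on C7 and the charge on C6, all at the transition state. Moving over to the alkyne carbons, the meta structure has a charge of -0.14 e on C1 at the meta transition state and a charge of -0.09 e on C9. The para structure has a charge of -0.14 e on C1 at the para transition state and a charge of -0.08 e on C9. Returning to the new bonds of the para path, at the para transition state, C6-C1 is further along than C7-C9.

The two products are isomers, and the next question is what each path delivers in energy. For the two products, the reaction energy in electronic energy between the separate, relaxed molecules of the two sides at ωB97M-V/def2-TZVP//B3LYP-D3(BJ)/def2-SVP in the gas phase on the meta path, -70.1 kcal/mol, and that on the para path, -70.0 kcal/mol, are about the same. As a second reading of the barriers, the barrier in electronic energy above the separated molecules at B3LYP-D3(BJ)/def2-SVP in the gas phase on the meta path, 11.5 kcal/mol, and that on the para path, 11.5 kcal/mol, are about the same.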